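Let us begin at the reactant end, with nothing yet changed, and simply draw what we have. On the left of the board stands `C=C1[CH-:6][N+:8]1(C)C`, and next to it dihydrogen, `[H][H]`. The first partner is a three-membered ring. One ring atom is a carbon that carries an exocyclic methylene group. The other two ring atoms are C6, a carbon with one hydrogen and a formal negative charge, and N8, a nitrogen with two methyl groups and a formal positive charge. On the right of the board we write the product, `C=C([CH3:6])[N:8](C)C`. There the ring is gone, C6 has become a methyl carbon, and N8 is a neutral dimethylamino nitrogen on the same alkene carbon.

Comparing the two drawings, we can list the bonds that change. C6-N8 breaks, and with it the ring opens. Ha-Hb breaks as well. C6-Ha forms and C6-Hb forms, so both hydrogen atoms of the second partner end up on one carbon.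

That leaves us with questions. How high is the climb? Where on the path does the transition state lie? Do the four bonds change all at once, or is there an order among them?

Two conventions go on the board as we start to walk: charges are IAO charges and bond orders are Wiberg bond orders in the IAO basis, and barriers are counted from the complex of the two partners; unless something else is named they are given in electronic energy, in the gas phase, at B3LYP-D3(BJ)/def2-SVP.

Now we step along the path and keep our eyes on four distances: the ring bond, the bond within dihydrogen, and the two contacts from C6 to the hydrogens. In the calculation, at 24% of the stretch of the path in which the bonds change the electronic energy at B3LYP-D3(BJ)/def2-SVP in the gas phase is 9.4 kcal/mol above the complex of the two partners, with C6-Ha at 1.87 Å (bond order 0.10), C6-Hb at 2.42 Å (0.07), C6-N8 at 1.85 Å (0.57), Ha-Hb at 0.79 Å (0.90).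

Next we ask for the top. The path's own summit comes out as a barrier of 13.8 kcal/mol in electronic energy above the complex of the two partners at B3LYP-D3(BJ)/def2-SVP in the gas phase. A single-point energy on the same geometries yields a barrier of 17.7 kcal/mol in electronic energy above the complex of the two partners at ωB97M-V/def2-TZVP//B3LYP-D3(BJ)/def2-SVP in the gas phase. As for its place, the transition state lies at 52% of the stretch of the path in which the bonds change, and judged by how far the bond changes have come, the transition state is early.

Then the matter of sequence. What does the ring bond do relative to the bond in dihydrogen? The computed bond orders say that along the path Ha-Hb lags behind C6-N8. Looking at the carbon-hydrogen contacts as well, along the path C6-Ha lags behind C6-N8, and along the path C6-Hb lags behind C6-N8. On the overall shape, along the path the bonds change in one stage.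

What remains is the product side. There we look at the same four distances again, asking where the two hydrogens now stand with respect to C6 and to each other, and where N8 stands with respect to C6. Close to the end of the stretch, at 94% of the stretch of the path in which the bonds change the electronic energy at B3LYP-D3(BJ)/def2-SVP in the gas phase is 25.7 kcal/mol below the complex of the two partners, with C6-Ha at 1.11 Å (bond order 0.88), C6-Hb at 1.38 Å (0.86), C6-N8 at 2.17 Å (0.05), Ha-Hb at 1.26 Å (0.05).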